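`C[C:1](=[O:7])[C@H:2](c1cccnc1)[SiH:8](C)C`

C1 and C2 are the neighbouring carbons at the centre of the reaction `C[C:1](=[O:7])[C@H:2](c1cccnc1)[SiH:8](C)C>>C/[C:1]([O:7][SiH:8](C)C)=[CH:2]\c1cccnc1`. C1 is the carbonyl carbon of a ketone: besides C2 it bears a methyl group and a double bond to O7. C2 bears one hydrogen, a pyridine ring and the dimethylsilyl group, joined through Si8. With C1 as its fourth neighbour, C2 carries four different groups and is a stereocentre as drawn.

As drawn, from left to right, this step is a 1,3-shift of a silyl group from carbon to oxygen.

What does the silyl group carry? Si8 bears two methyl groups and one hydrogen, and all three stay on it from left to right. Its fourth bond is the one that changes partner.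

What is the ring on C2? It has six members, five carbons and one nitrogen. C2 is joined to a ring carbon, and a single ring carbon stands between that carbon and the nitrogen. The ring is drawn the same on both sides of the reaction.

How are the two ends of the shift connected in the reactant? The chain runs from Si8 through C2 and C1 to O7, and Si8 and O7 have no bond between them.

Which bonds change? The Si8-O7 bond forms and the Si8-C2 bond breaks. C2-C1 rises to a double bond, and C1-O7 drops to a single bond. The methyl group on C1 and the hydrogen on C2 stay in place.

What is new in the product? `C/[C:1](=[CH:2]\c1cccnc1)[O:7][SiH:8](C)C` is a silyl enol ether: O7 now links C1 to Si8, and C2 now carries its hydrogen and the pyridine ring at one end of the new double bond.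

Geometries from B3LYP-D3(BJ)/def2-SVP; on them electronic energies in the gas phase, barriers from the reactant at its lowest located minimum. At M06-2X/def2-TZVP this step's barrier is 27.6 kcal/mol, at ωB97M-V/def2-TZVP 27.0 kcal/mol: a move by -0.6 kcal/mol. Among the 118 steps of its class computed alike the median move is -0.6 kcal/mol; between -0.9 kcal/mol and -0.4 kcal/mol lie eight of ten: this step lies inside that span. In eight of ten or more of these steps the class's median, added to the barrier at M06-2X/def2-TZVP, gave the barrier at ωB97M-V/def2-TZVP to within 0.3 kcal/mol: on a next step of the class computed alike allow for that much. On this step itself 27.6 kcal/mol with the median added gives 27.0 kcal/mol, 0.0 kcal/mol from the 27.0 kcal/mol at ωB97M-V/def2-TZVP: within that allowance; without the median added the miss is 0.6 kcal/mol; this step is one of the 118 steps counted.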